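The drawn reaction is `COC(OC)[CH2:8][S:6][S@:4](C(C)C)=[O:1]>>COC(OC)[CH:8]=[S:6].CC(C)[S:4][OH:1]`. On the left, C8 carries two hydrogens and stands next to a carbon bearing two methoxy groups. S6 links C8 to S4, and S4 bears an isopropyl group and the doubly bonded oxygen O1.

As drawn, from left to right, this step is a syn elimination of a thiosulfinate over five centres, giving a thiocarbonyl compound and a sulfenic acid.

Which bonds change? H8-O1 forms. H8-C8 breaks and S6-S4 breaks. C8-S6 rises to a double bond, and S4-O1 drops to a single bond. The reacting atoms form a ring of five atoms at the transition state.

How hard should this be? The forecaster reasoned that the long, weak sulfur-sulfur bond would make the step easier, and that the sulfinyl oxygen would accept the hydrogen readily. The forecaster argued that a cost would remain because the carbon-sulfur double bond would have to be built while the carbon-hydrogen bond broke.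

Should the step climb overall? The forecaster judged the new carbon-sulfur double bond to be intrinsically weak and the sulfenic acid to be a high-energy species. It reasoned that the reactant would be reasonably stable, so that the step would be uphill in electronic energy.

How high is the saddle point, then? Unless something else is named, barriers are counted from the reactant at its lowest located minimum and given in electronic energy, in the gas phase, at ωB97M-V/def2-TZVP//B3LYP-D3(BJ)/def2-SVP. The calculation arrives at a 27.9 kcal/mol barrier at ωB97M-V/def2-TZVP//B3LYP-D3(BJ)/def2-SVP in the gas phase, in electronic energy, above the reactant at its lowest located minimum. The blind forecast of 29.0 kcal/mol for the barrier in electronic energy above the reactant at its lowest located minimum at ωB97M-V/def2-TZVP//B3LYP-D3(BJ)/def2-SVP in the gas phase proved 1.1 kcal/mol too high, which counts as a hit.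

Does the count depend on where it starts? The left side is one molecule, so no complex of two partners enters. A second starting point exists all the same, and with it the path shows a 27.8 kcal/mol barrier at ωB97M-V/def2-TZVP//B3LYP-D3(BJ)/def2-SVP in the gas phase, in electronic energy, above the minimum at the reactant end of the path.

What does the level of theory do to the height? Keeping the structures of the saddle point and of the minima on both sides as B3LYP-D3(BJ)/def2-SVP gave them, the barrier in electronic energy above the reactant at its lowest located minimum in the gas phase is 19.4 kcal/mol at B3LYP-D3(BJ)/def2-SVP, 24.9 kcal/mol at B3LYP-D3(BJ)/def2-TZVP, 24.9 kcal/mol at PBE0-D3(BJ)/def2-TZVP and 27.9 kcal/mol at ωB97M-V/def2-TZVP. Against the geometry's own level, from B3LYP-D3(BJ)/def2-SVP to B3LYP-D3(BJ)/def2-TZVP//B3LYP-D3(BJ)/def2-SVP the barrier, counted from the reactant at its lowest located minimum, rises by 5.5 kcal/mol; both barriers are in electronic energy in the gas phase. Likewise, from B3LYP-D3(BJ)/def2-SVP to PBE0-D3(BJ)/def2-TZVP//B3LYP-D3(BJ)/def2-SVP the barrier, counted from the reactant at its lowest located minimum, rises by 5.5 kcal/mol; both barriers are in electronic energy in the gas phase.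

Where does the step lead? The step has a 17.0 kcal/mol reaction energy at ωB97M-V/def2-TZVP//B3LYP-D3(BJ)/def2-SVP in the gas phase, in electronic energy, between the minima at the two ends of the path. It also has a 6.5 kcal/mol reaction energy at B3LYP-D3(BJ)/def2-SVP in the gas phase, in electronic energy, between the minima at the two ends of the path. The calculation adds a 24.9 kcal/mol reaction energy at ωB97M-V/def2-TZVP//B3LYP-D3(BJ)/def2-SVP in the gas phase, in electronic energy, between the separate, relaxed molecules of the two sides. The blind forecast of 14.0 kcal/mol for the reaction energy in electronic energy between the separate, relaxed molecules of the two sides at ωB97M-V/def2-TZVP//B3LYP-D3(BJ)/def2-SVP in the gas phase proved 10.9 kcal/mol too low.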